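The bonds to be made in `O=[N+]([O-])[C:6](COC/[CH:2]=[CH:3]/[CH:1]=[CH2:9])=[CH2:8]>>O=[N+]([O-])[C@@:6]12COC[C@@H:2]1[CH:3]=[CH:1][CH2:9][CH2:8]2` are C9-C8 and C2-C6, two new carbon-carbon bonds, and the drawing shows no bond broken outright. Three double bonds of the reactant are rewritten in the same step: C9-C1 drops to a single bond, C3-C2 drops to a single bond and C8-C6 drops to a single bond, while C1-C3 rises to a double bond. Read along the chain, C9, C1, C3 and C2 are the four carbons of the diene, and C8 and C6 are the two carbons of the alkene that carries the nitro group on C6. The two units are linked by a tether of a methylene group, an oxygen and a second methylene group, running from C6 to C2. Closing both new bonds therefore gives a six-membered carbon ring of C2, C3, C1, C9, C8 and C6, and the tether with C2 and C6 makes a five-membered ring holding the oxygen. As drawn, from left to right, this step is an intramolecular Diels-Alder reaction.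

The saddle point and the minima on both sides were optimised at B3LYP-D3(BJ)/def2-SVP, and each other level met below is a single point on those geometries. At the saddle point the ring fusion is cis. What height does the barrier have at the level of the geometry? How far does that number differ when the same structures are taken to another level? And what becomes of the reaction energy? The level is B3LYP-D3(BJ)/def2-SVP in the gas phase, the energies are given in electronic energy and a barrier is counted from the reactant at its lowest located minimum, unless something else is named.

Take the shifts before the barriers themselves. The first single point keeps the functional and changes the basis set: from B3LYP-D3(BJ)/def2-SVP to B3LYP-D3(BJ)/def2-TZVP//B3LYP-D3(BJ)/def2-SVP the barrier, counted from the reactant at its lowest located minimum, rises by 2.2 kcal/mol; both barriers are in electronic energy in the gas phase. The next level changes functional and basis set at once: from B3LYP-D3(BJ)/def2-SVP to M06-2X/6-311+G(d,p)//B3LYP-D3(BJ)/def2-SVP the barrier, counted from the reactant at its lowest located minimum, rises by 2.7 kcal/mol; both barriers are in electronic energy in the gas phase. Then two levels share one functional, the first of them with the basis set of the geometry: from B3LYP-D3(BJ)/def2-SVP to PBE0-D3(BJ)/def2-SVP//B3LYP-D3(BJ)/def2-SVP the barrier, counted from the reactant at its lowest located minimum, falls by 2.0 kcal/mol; both barriers are in electronic energy in the gas phase. The second of the pair has the other basis set: from B3LYP-D3(BJ)/def2-SVP to PBE0-D3(BJ)/def2-TZVP//B3LYP-D3(BJ)/def2-SVP the barrier, counted from the reactant at its lowest located minimum, moves by 0.5 kcal/mol: the two values count as about the same; both barriers are in electronic energy in the gas phase. The last level brings a further functional: from B3LYP-D3(BJ)/def2-SVP to ωB97X-D/def2-TZVP//B3LYP-D3(BJ)/def2-SVP the barrier, counted from the reactant at its lowest located minimum, rises by 6.2 kcal/mol; both barriers are in electronic energy in the gas phase.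

The barriers themselves stand in the same order of levels, opening with the geometry's own: with the saddle point and the minima on both sides kept as optimised at B3LYP-D3(BJ)/def2-SVP, the barrier in electronic energy above the reactant at its lowest located minimum in the gas phase comes to 17.2 kcal/mol at B3LYP-D3(BJ)/def2-SVP, 19.4 kcal/mol at B3LYP-D3(BJ)/def2-TZVP, 19.9 kcal/mol at M06-2X/6-311+G(d,p), 15.2 kcal/mol at PBE0-D3(BJ)/def2-SVP, 16.7 kcal/mol at PBE0-D3(BJ)/def2-TZVP and 23.4 kcal/mol at ωB97X-D/def2-TZVP.

Now the other end of the path, the product `O=[N+]([O-])[C@]12CCC=C[C@H]1COC2` against the reactant `C=C/C=C/COCC(=C)[N+](=O)[O-]`. The level of the geometry assigns the step a -38.5 kcal/mol reaction energy at B3LYP-D3(BJ)/def2-SVP in the gas phase, in electronic energy, between the reactant and the product, each at its lowest located minimum. The first single point gives the step a -32.6 kcal/mol reaction energy at B3LYP-D3(BJ)/def2-TZVP//B3LYP-D3(BJ)/def2-SVP in the gas phase, in electronic energy, between the reactant and the product, each at its lowest located minimum. The second comes to a -41.2 kcal/mol reaction energy at M06-2X/6-311+G(d,p)//B3LYP-D3(BJ)/def2-SVP in the gas phase, in electronic energy, between the reactant and the product, each at its lowest located minimum. The first of the pair that shares a functional assigns a -49.1 kcal/mol reaction energy at PBE0-D3(BJ)/def2-SVP//B3LYP-D3(BJ)/def2-SVP in the gas phase, in electronic energy, between the reactant and the product, each at its lowest located minimum. The second of that pair gives a -44.3 kcal/mol reaction energy at PBE0-D3(BJ)/def2-TZVP//B3LYP-D3(BJ)/def2-SVP in the gas phase, in electronic energy, between the reactant and the product, each at its lowest located minimum. Last in the order stands a -41.2 kcal/mol reaction energy at ωB97X-D/def2-TZVP//B3LYP-D3(BJ)/def2-SVP in the gas phase, in electronic energy, between the reactant and the product, each at its lowest located minimum.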